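Look at this step with me: `O=[C:1]1[CH2:3][C@:4](C2CC2)(C(F)(F)F)[O:8]1>>O=[C:1]=[O:8].FC(F)(F)[C:4](C1CC1)=[CH2:3]`. The step drawn here, read from left to right, is a loss of carbon dioxide from a beta-lactone ([2+2] cycloreversion to an alkene). The forecaster thought at once of the price: two bonds would have to loosen at once, and that should be paid for in the barrier.

What can you read off the drawing? The ring has four atoms: C1, C3, C4 and O8. C1 carries a doubly bonded oxygen outside the ring, C3 is a methylene, and C4 bears a cyclopropyl group and a trifluoromethyl group. C3-C1 and C4-O8 break. C3-C4 rises to a double bond, and O8-C1 rises to a double bond in the carbon dioxide that leaves.

What would the two groups on C4 do? The forecaster reasoned that the carbon-oxygen bond is the weaker of the two ring bonds and that loosening it places partial positive character on C4. The cyclopropyl group was thought to stabilise that character and so ease the barrier. The trifluoromethyl group should pull the other way, and the forecaster concluded that the two groups would roughly cancel. The barrier should then sit a little below that of the unsubstituted ring.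

And the lengths at the saddle point? The forecaster expected C4-O8 to be well stretched, whereas C3-C1 should be only moderately elongated. And the overall look? The forecaster expected a structure roughly midway in its bond reorganisation.

Now to the calculation. The level is ωB97M-V/def2-TZVP//B3LYP-D3(BJ)/def2-SVP in the gas phase and the energies are given in electronic energy, unless something else is named; a barrier is counted from the minimum at the reactant end of the path. How high is the climb? The barrier in electronic energy above the minimum at the reactant end of the path in the gas phase, always with the saddle point and the minima on both sides as optimised at B3LYP-D3(BJ)/def2-SVP, comes to 36.2 kcal/mol at B3LYP-D3(BJ)/def2-SVP, 33.0 kcal/mol at B3LYP-D3(BJ)/def2-TZVP, 42.4 kcal/mol at M06-2X/6-311+G(d,p), 44.8 kcal/mol at M06-2X/6-31G(d) and 42.2 kcal/mol at ωB97M-V/def2-TZVP. The blind forecast of 38.0 kcal/mol for the barrier in electronic energy above the minimum at the reactant end of the path at ωB97M-V/def2-TZVP//B3LYP-D3(BJ)/def2-SVP in the gas phase came out 4.2 kcal/mol too low. The whole step comes to a reaction energy of -11.2 kcal/mol in electronic energy between the minima at the two ends of the path at ωB97M-V/def2-TZVP//B3LYP-D3(BJ)/def2-SVP in the gas phase.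

What does a surrounding continuum do to the climb? Going from the gas phase to the SMD (solvation model based on density) continuum model of toluene at B3LYP-D3(BJ)/def2-SVP, in electronic energy, lowers the barrier, counted from the reactant at its lowest located minimum, by 1.9 kcal/mol. Going from the gas phase to the SMD (solvation model based on density) continuum model of acetonitrile at B3LYP-D3(BJ)/def2-SVP, in electronic energy, lowers the barrier, counted from the reactant at its lowest located minimum, by 4.2 kcal/mol.

Next comes the motion of the ring atoms. The optimised structure has a single imaginary frequency of 770i cm-1. Which bond carries that motion? C3-C1 makes up 73% of the stretching of the two breaking bonds in the imaginary mode, and C4-O8 makes up 27% of the stretching of the two breaking bonds in the imaginary mode.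

Now you can take the ring bonds one at a time. For C3-C1 the calculation has C3-C1 at 1.53 Å at the reactant end of the path, then C3-C1 at 1.77 Å at the transition state. The forecast of 1.85 Å for C3-C1 came out 0.08 Å too long, which counts as a hit. Turn to the other ring bond. C4-O8 comes out with C4-O8 at 1.47 Å at the reactant end of the path, then C4-O8 at 2.18 Å at the transition state. The forecast of 2.10 Å for C4-O8 came out 0.08 Å too short, which counts as a hit.

Lengths are one measure, and bond orders are another. For the numbers that come now, the bond orders are of Wiberg's kind, in the IAO basis and the charges are IAO charges, at B3LYP-D3(BJ)/def2-SVP. The two breaking bonds show a C3-C1 bond order of 0.57 at the transition state and a C4-O8 bond order of 0.17. The two bonds on their way to double bonds show a C3-C4 bond order of 1.24 and an O8-C1 bond order of 1.49.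

What happens to the charge on the ring oxygen? O8 carries a charge of -0.36 e on O8 at the reactant end of the path, then a charge of -0.52 e on O8 at the transition state. Its neighbour C1 has a charge of 0.53 e on C1 at the reactant end of the path, then a charge of 0.58 e on C1 at the transition state.

How far have the two breaking bonds come? C3-C1 stands at 39% of its change in bond order, and C4-O8 stands at 81% of its change in bond order. The two breaking bonds have made 60% of their change in bond order on average. As for the sequence, along the path C4-O8 changes before C3-C1, and along the path the bonds change in one stage. Where does that leave the overall look? The blind forecast that the transition state would be central does not hold: the transition state is late.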